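The forecaster's first thought would be what adds to what. I write the step down the same way: `c1ccc([N+:6](=[CH2:4])[O-:5])cc1.C=CC[CH:3]=[CH2:2]>>C=CC[C@@H:3]1[O:5][N:6](c2ccccc2)[CH2:4][CH2:2]1`. The step drawn here, read from left to right, is a 1,3-dipolar cycloaddition of a nitrone to an alkene. Partner A is `[CH2:4]=[N+:6]([O-:5])c1ccccc1`, which bears C4, O5 and N6, and partner B is `C=CC[CH:3]=[CH2:2]`, which bears C2 and C3.

I read the drawing before anything else. Partner A carries a phenyl group on N6. Partner B carries an allyl group on C3, and C2 is its terminal methylene. Two bonds form, C4-C2 and O5-C3. C4-N6 drops to a single bond. C2-C3 drops to a single bond. The product holds a ring of five atoms: C3, O5, N6, C4 and C2. The other double bond of partner B stands untouched in the product.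

Now I follow what the forecaster would say next. The forecaster pictured the dipole adding across the terminal double bond in one event. The forecaster reasoned that the allyl group would stay out of conjugation with the reacting double bond. The forecaster judged the other double bond of partner B a spectator. The phenyl group on N6 should delocalize some charge from the dipole and temper it slightly. The dipole should still be reasonably good toward an unactivated alkene. The barrier should then be a typical one for such a pair. The forecaster reasoned that entropy and the loss of binding in the complex would add to the intrinsic electronic barrier.

The lengths would come next. The forecaster expected a concerted path with two unequal partial bonds. The forecaster mistook C4 for the nucleophilic end of the dipole, which in a nitrone is the oxygen. The forecaster expected C4-C2 to be the shorter partial bond, formed at the terminal methylene. O5-C3 should stay longer at the more substituted carbon. The forecaster judged the transition state central. It reasoned that both partial bonds would be clearly engaged and that the ring would be puckered already.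

I keep those guesses as they stand and add none of my own. I turn to the calculation, and I start at the saddle point. It carries a single imaginary frequency of 368i cm-1. The path has a single stage. Which bonds move in that mode? Of the stretching of the two forming bonds in the imaginary mode, C4-C2 makes up 71%.

I take one bond at a time. In the optimised structure I read C4-C2 measuring 2.19 Å at the transition state. The forecast of 2.20 Å for C4-C2 turned out 0.01 Å too long, which counts as a hit. The carbon-oxygen bond is my next stop. The same structure has O5-C3 measuring 2.25 Å. The forecast of 2.30 Å for O5-C3 turned out 0.05 Å too long, which counts as a hit. I also want the end point of each new bond. The product end of the path has C4-C2 measuring 1.53 Å at the product end of the path and O5-C3 measuring 1.45 Å.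

That closes the geometry, and I move on to energies. Unless something else is named, barriers are counted from the complex of the two partners and given in free energy (low modes after Grimme, 1 atm), in the gas phase, at ωB97M-V/def2-TZVP//B3LYP-D3(BJ)/def2-SVP. The transition state computed for this step is the endo one; the exo one lies lower in energy. I begin with the frontier orbitals. Partner A has the HOMO of partner A at -6.2 eV at B3LYP-D3(BJ)/def2-SVP and the LUMO of partner A at -1.6 eV at B3LYP-D3(BJ)/def2-SVP. Partner B has the HOMO of partner B at -7.1 eV at B3LYP-D3(BJ)/def2-SVP and the LUMO of partner B at 0.0 eV at B3LYP-D3(BJ)/def2-SVP. Which pairing stands closer? The gap from the HOMO of partner A to the LUMO of partner B at B3LYP-D3(BJ)/def2-SVP, 6.1 eV, is larger than the gap from the HOMO of partner B to the LUMO of partner A at B3LYP-D3(BJ)/def2-SVP, 5.5 eV.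

I split the electronic climb into its parts before I touch free energy. The 9.9 kcal/mol of electronic energy to distort partner A, the 7.2 kcal/mol of electronic energy to distort partner B and the electronic interaction energy of -13.1 kcal/mol between them add up to the barrier of 4.0 kcal/mol in electronic energy above the separated molecules at B3LYP-D3(BJ)/def2-SVP in the gas phase. Now I commit to the free-energy figure. The calculation gives a barrier of 17.1 kcal/mol above the complex of the two partners, in free energy (low modes after Grimme, 1 atm) at ωB97M-V/def2-TZVP//B3LYP-D3(BJ)/def2-SVP in the gas phase. The blind forecast of 24.0 kcal/mol for the barrier in free energy (low modes after Grimme, 1 atm) above the complex of the two partners at ωB97M-V/def2-TZVP//B3LYP-D3(BJ)/def2-SVP in the gas phase turned out 6.9 kcal/mol too high. The whole step comes with a reaction energy of -30.2 kcal/mol between the minima at the two ends of the path, in free energy (low modes after Grimme, 1 atm) at ωB97M-V/def2-TZVP//B3LYP-D3(BJ)/def2-SVP in the gas phase.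

One question remains, the look of the saddle point. By bond order is meant the Wiberg bond order in the IAO basis, by charge the IAO charge, at B3LYP-D3(BJ)/def2-SVP. The forming pair shows a C4-C2 bond order of 0.37 at the transition state and an O5-C3 bond order of 0.27. Among the bonds already in place I read a C4-N6 bond order of 1.36, a C2-C3 bond order of 1.57 and an N6-O5 bond order of 1.22. I put the forming pair on a common scale. C4-C2 stands at 37% of its change in bond order, and O5-C3 stands at 29% of its change in bond order. On average the two forming bonds stand at 33% of their change in bond order. The blind forecast that the transition state would be central does not hold: the transition state is early.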